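`CC(C)(C)C[CH2:2][c:6]1[n:9][o:8][c:7](=O)[o:5]1>>CC(C)(C)C[CH2:2][N:9]=[C:6]=[O:5].O=[C:7]=[O:8]`

`CC(=O)C[CH2:2][c:6]1[n:9][o:8][c:7](=O)[o:5]1>>CC(=O)C[CH2:2][N:9]=[C:6]=[O:5].O=[C:7]=[O:8]`

As drawn, from left to right, either reaction is a loss of carbon dioxide from a dioxazolone to an isocyanate (the Lossen type).

The tert-butyl member and the acetyl member share one five-membered ring, built from C6, N9, O8, C7 and O5. In this ring, N9 is bonded to C6 and O8, O5 is bonded to C6 and C7, and C7 also carries a carbonyl oxygen outside the ring. C6 bears the side chain through its methylene carbon, C2. The bond changes are the same in both members. C2-C6 breaks and C2-N9 forms, placing the methylene carbon on nitrogen. N9-O8 and C7-O5 both break, opening the ring at two places. C6-O5 rises to a double bond, and O8-C7 rises to a double bond. The one group that differs is at the far end of the side chain: a tert-butyl group in the tert-butyl member, an acetyl group in the acetyl member. This group stands on the unlabelled methylene carbon bonded to C2. It sits on no reacting atom and next to none, with one carbon between it and C2. Each member gives carbon dioxide, made of C7, O8 and the carbonyl oxygen, and an isocyanate, in which the chain ends in N9, C6 and O5.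

Each structure is the one optimised at B3LYP-D3(BJ)/def2-SVP, whatever the level of its energy; the kind of energy and the medium stay the same throughout: electronic energy, in the gas phase; both members' barriers are counted from the reactant at its lowest located minimum; no lower barrier is named where the two lie within 1.0 kcal/mol.

At B3LYP/def2-SVP one finds a barrier of 37.9 kcal/mol for the tert-butyl member and of 39.3 kcal/mol for the acetyl member; between the two lies a gap of 1.4 kcal/mol, the tert-butyl member being the lower.

The tert-butyl member comes to a barrier of 39.1 kcal/mol at B3LYP-D3(BJ)/def2-SVP, the acetyl member to one of 39.7 kcal/mol; at 0.6 kcal/mol apart the two are too close to call.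

The tert-butyl member's barrier moves by +1.2 kcal/mol from B3LYP/def2-SVP to B3LYP-D3(BJ)/def2-SVP, the acetyl member's by +0.4 kcal/mol; with its sign, as the acetyl member's barrier less the tert-butyl member's, the gap reads +1.4 kcal/mol and then +0.6 kcal/mol: a move of 0.8 kcal/mol.

For the 269 pairs counted in this class, which 190 reactions make up, a barrier's move has a median size of 0.3 kcal/mol, a gap's move one of 0.1 kcal/mol, and eight of ten gaps move by no more than 0.2 kcal/mol; of the 61 pairs whose gap is called at B3LYP/def2-SVP, the order at B3LYP-D3(BJ)/def2-SVP is the same in 48, the reverse in none and too close to call in 13; the count takes in this pair too.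

Should a further pair of this class come up, what the gap is at B3LYP/def2-SVP serves as the estimate at B3LYP-D3(BJ)/def2-SVP, and eight of ten stay within 0.2 kcal/mol of that; a single barrier is another matter: its median move, 0.3 kcal/mol, is at least twice the gap's, 0.1 kcal/mol; these numbers leave aside how near either level comes to the truth.

With 0.8 kcal/mol, the move of this pair's gap lies beyond the allowance of 0.2 kcal/mol; the pair's order, called at B3LYP/def2-SVP, comes too close to call at B3LYP-D3(BJ)/def2-SVP.

How often such an estimate holds was counted on some computed cases of the class; for further cases it may hold less often.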